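Start with what you can read off the drawing. In `C/[N+:6]([CH2-:5])=[CH:9]\[C:8](C)=O` the carbon C9 carries an acetyl group and a hydrogen. Its neighbour N6 carries a methyl group and a formal positive charge, and C5 is a methylene end with a formal negative charge. In `Cl[C:2]#[CH:7]` C2 carries the chlorine and C7 carries a hydrogen. The step as drawn is `C/[N+:6]([CH2-:5])=[CH:9]\[C:8](C)=O.Cl[C:2]#[CH:7]>>C[N:6]1[CH2:5][C:2](Cl)=[CH:7][C@@H:9]1[C:8](C)=O`. The new bonds are C9-C7 and C5-C2. The product `CC(=O)[C@H]1C=C(Cl)CN1C` holds a five-membered ring.

The step drawn here, read from left to right, is a 1,3-dipolar cycloaddition of an azomethine ylide to an alkyne.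

What would you expect from these structures? The forecaster judged this dipole to be very reactive and expected a low barrier. The acetyl group on C9 should stabilize the dipole. That stabilization should fade as C9 pyramidalizes, and the forecaster expected this to raise the barrier. The chlorine on C2 should activate the alkyne mildly. For the overall energy, the forecaster reasoned that two pi bonds become two sigma bonds. It thought the charge separation of the ylide would be quenched. It reasoned that a triple bond relaxing to a double bond would add to the gain. The reaction energy should be strongly negative.

Now, which number is the barrier? Unless something else is named, an energy here is an electronic energy at ωB97M-V/def2-TZVP on geometries from B3LYP-D3(BJ)/def2-SVP in the gas phase and a barrier is counted from the separated molecules. The calculation gives a barrier of 4.3 kcal/mol at ωB97M-V/def2-TZVP//B3LYP-D3(BJ)/def2-SVP in the gas phase, in electronic energy, above the separated molecules. The blind forecast of 11.0 kcal/mol for the barrier in electronic energy above the separated molecules at ωB97M-V/def2-TZVP//B3LYP-D3(BJ)/def2-SVP in the gas phase lies 6.7 kcal/mol over the calculated value.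

That is one kind of energy, so go through the others in turn. Put in the zero-point energy and you arrive at a barrier of 5.0 kcal/mol at ωB97M-V/def2-TZVP//B3LYP-D3(BJ)/def2-SVP in the gas phase, in electronic energy with zero-point energy, above the separated molecules. The enthalpy of activation is the heat that must be taken up at constant pressure to pass from the starting molecules to the transition state. For this step you find a barrier of 4.7 kcal/mol at ωB97M-V/def2-TZVP//B3LYP-D3(BJ)/def2-SVP in the gas phase, in enthalpy, above the separated molecules. Free energy comes next, with a barrier of 15.1 kcal/mol at ωB97M-V/def2-TZVP//B3LYP-D3(BJ)/def2-SVP in the gas phase, in free energy (harmonic, 1 atm), above the separated molecules. The treatment of the low modes brings a barrier of 15.9 kcal/mol at ωB97M-V/def2-TZVP//B3LYP-D3(BJ)/def2-SVP in the gas phase, in free energy (low modes after Grimme, 1 atm), above the separated molecules. The standard state is the remaining choice, and there you meet a barrier of 14.0 kcal/mol at ωB97M-V/def2-TZVP//B3LYP-D3(BJ)/def2-SVP in the gas phase, in free energy (low modes after Grimme, 1 M), above the separated molecules.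

From where do you count? So far every barrier has started at the separated molecules. The two partners also form a complex at the reactant end of the path. From that minimum the computed climb is a barrier of 10.1 kcal/mol at ωB97M-V/def2-TZVP//B3LYP-D3(BJ)/def2-SVP in the gas phase, in electronic energy, above the complex of the two partners. In free energy the same complex offers a barrier of 11.3 kcal/mol at ωB97M-V/def2-TZVP//B3LYP-D3(BJ)/def2-SVP in the gas phase, in free energy (low modes after Grimme, 1 M), above the complex of the two partners.

Where does the step lead? The path ends with a -69.0 kcal/mol reaction energy at ωB97M-V/def2-TZVP//B3LYP-D3(BJ)/def2-SVP in the gas phase, in electronic energy, between the minima at the two ends of the path. You also meet a -61.6 kcal/mol reaction energy at B3LYP-D3(BJ)/def2-SVP in the gas phase, in electronic energy, between the minima at the two ends of the path. The two sides come to a -82.6 kcal/mol reaction energy at ωB97M-V/def2-TZVP//B3LYP-D3(BJ)/def2-SVP in the gas phase, in electronic energy, between the separate, relaxed molecules of the two sides. The blind forecast of -62.0 kcal/mol for the reaction energy in electronic energy between the separate, relaxed molecules of the two sides at ωB97M-V/def2-TZVP//B3LYP-D3(BJ)/def2-SVP in the gas phase lies 20.6 kcal/mol over the calculated value.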